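Look first at what sits on the ring of `C[C:4]1=[C:5](C2CC2)[O:3][C:7](=[O:2])[C:9]1=[O:1]` as drawn. C4 carries a methyl group. C5, its partner in the ring double bond, carries a cyclopropyl group. C7 and C9 carry no carbon group of their own: outside the ring, C7 bears its carbonyl oxygen O2 and C9 bears its carbonyl oxygen O1. C9 stands next to the methyl-bearing C4, C7 stands next to the ring oxygen O3, and C7 and C9 are bonded to each other, so the two carbonyl groups sit side by side. The reaction as drawn is `C[C:4]1=[C:5](C2CC2)[O:3][C:7](=[O:2])[C:9]1=[O:1]>>C[C:4]([C:5](C1CC1)=[O:3])=[C:9]=[O:1].[C-:7]#[O+:2]`.

The step drawn here, read from left to right, is a loss of carbon monoxide from a furan-2,3-dione to an alpha-oxoketene.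

Now go through the atoms one at a time. The reactant is a five-membered ring of four carbons and one oxygen. Walking round it gives C4, C5, O3, C7, C9 and back to C4. Two bonds break, O3-C7 and C7-C9. Both are bonds to C7, so that carbon leaves the ring with O2 still attached, and the pair departs as carbon monoxide, `[C-:7]#[O+:2]`. C7-O2 is drawn as a double bond in the reactant and as a triple bond in the small product.

What stays behind is an open chain, `C[C:4](=[C:9]=[O:1])[C:5](=[O:3])C1CC1`. O3 is now attached to C5 alone, and O3-C5 rises to a double bond: the ring oxygen has become the oxygen of a ketone that carries the cyclopropyl group. C4-C5 drops to a single bond. C9-C4 rises to a double bond. C9-O1 is drawn double on both sides. In the reactant C9 is bonded to C4, C7 and O1; in the product it is bonded to C4 and O1 alone, as the middle carbon of the ketene unit. C4 keeps its methyl group and now stands between the ketone carbon C5 and the ketene carbon C9.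

No new pair of atoms becomes bonded in this step. Every change among C4, C5, C9 and their oxygens is a change of bond order between neighbours already joined. The methyl group and the cyclopropyl group are carried through unchanged as drawn.

Counted from the minimum at the reactant end of the path, the energies are electronic, at B3LYP-D3(BJ)/def2-SVP in the gas phase; how far a bond has come is measured by the share made of its change in Wiberg bond order from end to end of the path. This step's barrier is 31.5 kcal/mol and its reaction energy +21.7 kcal/mol. The saddle point in numbers: O3-C7 2.11 Å (bond order 0.22) and C7-C9 2.16 Å (bond order 0.30). At the saddle point the two breaking bonds have come 72% of their way on the mean; its class, 158 steps computed alike, has a median of 69%, with eight of ten from 65% to 74%: this step lies inside that span. Halved at the median of their reaction energies, +18.8 kcal/mol, these steps show a median of 67% at the saddle points of the less uphill half and of 72% in the other half: in this class the bonds have come less far at the saddle points of the less uphill steps; this step is of the more uphill half. From class to class: of the 87 classes computed alike, the third whose median reaction energies are the most downhill (-107.9 kcal/mol to -31.5 kcal/mol) has its classes' saddle points at a median of 27%, the middle third 39%, the third at the uphill end (-9.5 kcal/mol to +39.7 kcal/mol) 51%; this step's class, at +18.8 kcal/mol, is of the last third; for related steps textbooks know this direction, the more downhill the earlier the saddle point, as the Hammond postulate. In 78 of every 100 steps of this step's class the bond that stands in O3-C7's place is further along at the saddle point than the one in C7-C9's, in 0 the other way round; in 22 the two are level or no call can be made; for this step no call can be made.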